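Look at the reactant `C=[c:7]1[c:9](=O)/[c:2]1=[CH:5]/N` with me and read off what hangs on the reacting atoms. You see a ring of three carbons, C7, C9 and C2. C7 carries a methylene group outside the ring, C9 carries the carbonyl oxygen, and C2 carries a double bond out to C5. What sits on C5? One hydrogen and the amino group.

Now turn to the product `C=[C:7]1[CH:5](N)[C:2]1=[C:9]=O`. Again you see a ring of three carbons, but its members are C7, C5 and C2. C9 stands outside the ring, held by C2 alone and still bearing its oxygen. Which bonds must change for that? C7-C5 forms and C9-C7 breaks. C2-C5 drops to a single bond, and C9-C2 rises to a double bond. At the saddle point the reacting atoms C7, C9, C2 and C5 form a ring of four atoms.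

The saddle point and the minima on both sides were optimised at B3LYP-D3(BJ)/def2-SVP; every other level enters as a single point on those geometries. How high is the barrier, and how does the number differ from one level to another? A convention comes before any energy: unless something else is named, an energy here is an electronic energy at B3LYP-D3(BJ)/def2-SVP in the gas phase, and a barrier is counted from the minimum at the reactant end of the path.

Take the shifts before the barriers. You begin with the level that shares its basis set with the geometry's own: going from B3LYP-D3(BJ)/def2-SVP to B3LYP/def2-SVP//B3LYP-D3(BJ)/def2-SVP, in electronic energy in the gas phase, moves the barrier, counted from the minimum at the reactant end of the path, by 0.5 kcal/mol, which counts as about the same. What about the next level in the row? Here going from B3LYP-D3(BJ)/def2-SVP to M06-2X/def2-TZVP//B3LYP-D3(BJ)/def2-SVP, in electronic energy in the gas phase, lowers the barrier, counted from the minimum at the reactant end of the path, by 7.1 kcal/mol. One level remains, and going from B3LYP-D3(BJ)/def2-SVP to ωB97M-V/def2-TZVP//B3LYP-D3(BJ)/def2-SVP, in electronic energy in the gas phase, lowers the barrier, counted from the minimum at the reactant end of the path, by 6.8 kcal/mol.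

Then the barriers themselves, in the same order of levels: with the saddle point and the minima on both sides kept as optimised at B3LYP-D3(BJ)/def2-SVP, the barrier in electronic energy above the minimum at the reactant end of the path in the gas phase comes to 44.4 kcal/mol at B3LYP-D3(BJ)/def2-SVP, 44.9 kcal/mol at B3LYP/def2-SVP, 37.3 kcal/mol at M06-2X/def2-TZVP and 37.6 kcal/mol at ωB97M-V/def2-TZVP.

How do the two ends of the path stand to each other? The optimisation's own level yields a 4.4 kcal/mol reaction energy in electronic energy between the minima at the two ends of the path at B3LYP-D3(BJ)/def2-SVP in the gas phase. Beside it you can write a 4.4 kcal/mol reaction energy in electronic energy between the minima at the two ends of the path at B3LYP/def2-SVP//B3LYP-D3(BJ)/def2-SVP in the gas phase. The third entry is a 0.7 kcal/mol reaction energy in electronic energy between the minima at the two ends of the path at M06-2X/def2-TZVP//B3LYP-D3(BJ)/def2-SVP in the gas phase. The row closes with a 0.8 kcal/mol reaction energy in electronic energy between the minima at the two ends of the path at ωB97M-V/def2-TZVP//B3LYP-D3(BJ)/def2-SVP in the gas phase.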